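One bond has to be made and three have to change their order, and the drawing holds all four: `C/[C:9](O)=[CH:5]\[CH:7]=[O:3]>>C[C:9]1(O)[O:3][CH:7]=[CH:5]1`. A class here gathers steps in which the same bonds change; in this step a carbon-oxygen bond forms, a carbon-carbon single bond becomes a double bond, a carbon-carbon double bond becomes a single bond and a carbon-oxygen double bond becomes a single bond; its fellow members are steps that start from one molecule, from a public data set, recomputed here. The class takes in which changing bonds share an atom and leaves out all else in a structure; in size the members go up to 9 non-hydrogen atoms.

Reactant and product are isomers. The reactant is an open-chain enol that also carries an aldehyde group. C9 is the enol carbon: it holds a methyl group and a hydroxyl group and is double-bonded to C5. C5 carries one hydrogen and is singly bonded to C7. C7 is the aldehyde carbon, with one hydrogen and a double bond to O3. The atoms O3, C7, C5 and C9 are bonded in that sequence, with two double bonds separated by one single bond. C9 and O3 stand at the two ends of this sequence. C9-O3 forms. C9-C5 drops to a single bond. C7-C5 rises to a double bond. C7-O3 drops to a single bond. What is new in the product is a ring of four atoms, an oxete: O3 is now a ring oxygen with two single bonds, and C9 now bears four single bonds, to the methyl group, the hydroxyl group, O3 and C5.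

The geometries come from B3LYP-D3(BJ)/def2-SVP; the barriers, electronic energies in the gas phase, count from the minimum at the reactant end of the path. The barrier of this step: 41.8 kcal/mol at B3LYP/def2-SVP; 41.4 kcal/mol at B3LYP-D3(BJ)/def2-SVP; the move, -0.4 kcal/mol. Eight of ten of the 123 steps of its class computed alike show a move between -0.2 kcal/mol and +0.7 kcal/mol, with a median of +0.3 kcal/mol: this step lies under the lower end of that span. The class's median move is small, +0.3 kcal/mol, so it is the allowance that counts; for a next step of this class computed alike, add the class's median to its barrier at B3LYP/def2-SVP and allow 0.5 kcal/mol either way for the barrier at B3LYP-D3(BJ)/def2-SVP: of the steps counted, eight of ten or more bear that out. 0.4 kcal/mol is this step's miss with nothing added, 0.7 kcal/mol its miss with the median added (41.8 kcal/mol gives 42.1 kcal/mol, against 41.4 kcal/mol at B3LYP-D3(BJ)/def2-SVP); the second is outside the allowance; here the barrier at B3LYP/def2-SVP taken as it is lies nearer than the sum. This step is itself among the 123 steps counted.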